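The labelled reactions `C[C:5]([O:2][C@H:6](C1OCCO1)[CH:7]=[CH2:3])=[CH2:1]>>C[C:5](=[O:2])[CH2:1][CH2:3]/[CH:7]=[CH:6]/C1OCCO1` and `C[C:5]([O:2][C@H:6](c1ccco1)[CH:7]=[CH2:3])=[CH2:1]>>C[C:5](=[O:2])[CH2:1][CH2:3]/[CH:7]=[CH:6]/c1ccco1` differ in the group on C6 and in nothing else. In both reactants O2 bridges two carbons. C5 carries a methyl group and the methylene end C1, and C6 carries a hydrogen, the vinyl unit of C7 and C3, and the varied group. Each varied group is a ring of five atoms attached through a carbon. The dioxolane ring is saturated, and its attached carbon bears both ring oxygens. The furan ring is unsaturated, and its ring oxygen stands next to the attached carbon. The change therefore sits directly on an atom that loses a bond: O2-C6 breaks and C1-C3 forms in the same step. C5-O2 and C6-C7 rise to double bonds, while C1-C5 and C7-C3 drop to single bonds. In both members the reacting atoms form a ring of six atoms at the transition state, a chair.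

The forecaster reasoned that C6 would develop positive and radical-like character as its bond to oxygen broke. From the structures, the 2-furyl group should push density into C6 and conjugate with the forming C6-C7 double bond. The dioxolane group would have no pi system to share, and its oxygens should pull density away from C6. The forecaster concluded that the 2-furyl member would have the lower barrier. The forecaster judged the size of that gap from the position of the substituent on the carbon of the breaking bond.

What follows is electronic energy at ωB97M-V/def2-TZVP on geometries from B3LYP-D3(BJ)/def2-SVP in the gas phase wherever nothing else is named, with each barrier counted from the reactant at its lowest located minimum. The blind forecast that the 2-furyl member would have the lower barrier holds: the barrier in electronic energy above the reactant at its lowest located minimum at ωB97M-V/def2-TZVP//B3LYP-D3(BJ)/def2-SVP in the gas phase for the 2-furyl member, 28.6 kcal/mol, is lower than that for the 1,3-dioxolan-2-yl member, 30.9 kcal/mol. Concerning the size of the difference, the blind forecast of 4.0 kcal/mol for the gap by which the 2-furyl member would lie below the other, both barriers taken in electronic energy above the reactant at its lowest located minimum at ωB97M-V/def2-TZVP//B3LYP-D3(BJ)/def2-SVP in the gas phase, came out 1.7 kcal/mol too large, which counts as a hit. In the calculation, the barrier in electronic energy above the reactant at its lowest located minimum at ωB97M-V/def2-TZVP//B3LYP-D3(BJ)/def2-SVP in the gas phase of the 1,3-dioxolan-2-yl member lies 2.3 kcal/mol above that of the 2-furyl member.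

At the transition states, the bond to ask about is O2-C6, on the carbon that carries the change, and then C1-C3. By bond order is meant the Wiberg bond order in the IAO basis, by charge the IAO charge, at B3LYP-D3(BJ)/def2-SVP. At the transition state of the 2-furyl member, O2-C6 is further along than C1-C3. For the other group, at the transition state of the 1,3-dioxolan-2-yl member, C1-C3 is less advanced than O2-C6. On how evenly the bonds change, the synchronicity at the transition state of the 1,3-dioxolan-2-yl member, 0.71, is larger than that at the transition state of the 2-furyl member, 0.56. Across the pair, the two members are about the same in the mean share of their change in bond order that the two forming and breaking bonds have made, the charge on C1, the charge on O2, the charge on C6 and the charge on C3, all at the transition state. For the end of the step, the reaction energy in electronic energy between the separate, relaxed molecules of the two sides at ωB97M-V/def2-TZVP//B3LYP-D3(BJ)/def2-SVP in the gas phase for the 1,3-dioxolan-2-yl member, -20.3 kcal/mol, is higher than that for the 2-furyl member, -25.0 kcal/mol. Finally, the barrier in electronic energy above the reactant at its lowest located minimum at B3LYP-D3(BJ)/def2-SVP in the gas phase for the 2-furyl member, 21.2 kcal/mol, is lower than that for the 1,3-dioxolan-2-yl member, 24.9 kcal/mol.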